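A: Take the groups around the reacting atoms in the step as drawn: `c1cc(ccc1F)/[N:7]=[CH:6]/CC[C@@H](C)c1cc2c(cc1C)c(co2)C.[C:9]1([N:11]2CCC[C@H]2[C:5]([OH:4])=O)=[CH:2]COCC1>>[C@H]1(CCC/[N+:11]1=[C:9]1\CCOC[C@@H:2]1[C@@H:6]([NH:7]c1ccc(F)cc1)CC[C@H](c1cc2occ(C)c2cc1C)C)[C:5](=O)[O-:4]`. C6 carries one hydrogen and an alkyl chain, and N7 carries a fluorophenyl ring.

B: And the other partner?

A: C2 carries one hydrogen and sits in a six-membered ring that also holds one oxygen. C9, its neighbour in that ring, carries N11, the nitrogen of the proline ring. The acid group on that proline ring holds H4 on O4.

B: What changes between the two sides?

A: C6-C2 forms, N7-H4 forms and H4-O4 breaks. C9-C2 becomes single, N11-C9 turns into a double bond, and C6-N7 turns into a single bond. In the product N11 bears a formal positive charge and O4 a formal negative one. In kind, the step is an addition of a proline enamine to an imine.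

B: What would one expect for the barrier from the structures alone?

A: The forecaster reasoned that attraction between the acid and N7 should offset much of the intrinsic barrier, and that dispersion between two large partners should help too. It thought the moderately electrophilic imine and the somewhat hindered C2 would work the other way. It reasoned that charge separation should also cost energy. The forecaster expected the saddle point to lie above the isolated molecules.

B: And for the reaction energy?

A: The forecaster reasoned that exchanging the carbon-nitrogen pi bond and H4-O4 for C6-C2 and N7-H4 should be favourable. It expected the charged product and the lost enamine conjugation to cost energy. It thought close contact between carboxylate and iminium centre would recover much of that cost. The forecaster expected a moderately downhill step overall.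

B: So what is the barrier?

A: The scale is gas-phase electronic energy, from the separate molecules, unless said otherwise. The source of both geometries and energies is a neural network potential named OrbMol v2. The saddle point stands at a barrier of 6.7 kcal/mol in electronic energy above the separated molecules. The blind guess of 5.0 kcal/mol for the barrier in electronic energy above the separate molecules turned out 1.7 kcal/mol too low. The path began from one initial conformer.

B: What about free energy?

A: Each vibration counts as something between an oscillator and a free rotor, the softer the vibration the closer to the rotor. In free energy (low modes after Grimme, 1 atm and 298 K), the barrier from the isolated molecules is 17.1 kcal/mol above its value in electronic energy. The saddle point then stands at a barrier of 23.8 kcal/mol in free energy above the separate molecules.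

B: From where else can the barrier be counted?

A: Counting from the complex of the two partners instead of the separated molecules puts 16.1 kcal/mol on the electronic barrier. That count gives a barrier of 22.8 kcal/mol in electronic energy above the complex of the two partners. The free-energy figure is a barrier of 23.9 kcal/mol in free energy above the partners' complex.

B: Where does the step lead?

A: This step has a reaction energy of -10.8 kcal/mol in electronic energy between the separate, relaxed molecules of the two sides. The blind forecast of -10.0 kcal/mol for the reaction energy in electronic energy between the separate, relaxed molecules of both sides ended up 0.8 kcal/mol too high. The step also has a reaction energy of 5.3 kcal/mol in electronic energy between the minima at either end (a count that starts at the reactant complex). The potential aims to copy ωB97M-V in def2-TZVPD. A correction fitted to DFT on similar steps lowered the energy of the saddle point by three tenths of a kcal/mol.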